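The forecaster could see two drawn molecules, the list of bonds that change, and the question asked. No energy, no length and no charge from any calculation lay before it.

What do the structures show? Partner A is `C[CH3:8]`, which bears H8 and C8, and partner B is `O[C:7]1(O)[CH2:3][O:9]1`, which bears C3, C7 and O9. Partner B is a three-membered ring made of C3, C7 and O9, and C7 carries two hydroxyl groups. On the product side C3 has left that ring. C3-C7 breaks and C3-O9 breaks. The methylene carbon then stands between the atoms of a former bond of partner A: C8-H8 breaks, C8-C3 forms and C3-H8 forms. The two products are `O=C(O)O` and `CCC`.

How high would the climb be? The forecaster reasoned that C3 is still tied to its ring and must take on the character of a divalent carbon on the way up. It reasoned further that several bonds change at once while an unactivated bond to hydrogen is attacked. The barrier was therefore expected to lie above that of an ordinary step between two molecules.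

What would the saddle point look like? The forecaster pictured an insertion in which the hydrogen moves ahead and the carbon-carbon bond closes afterward. The bond from C8 to H8 should then be stretched partway, and the contact from C8 to C3 should still be long. The forecaster judged that a large driving force and an extensive rearrangement pull in opposite directions, so it expected a central transition state.

Now the calculation, beginning with geometry. The bond of partner A that is given up starts with C8-H8 measuring 1.10 Å at the reactant end of the path, and the optimised saddle point has C8-H8 measuring 1.26 Å at the transition state. The forecast of 1.30 Å for C8-H8 was 0.04 Å too long, which counts as a hit.

Where does the hydrogen stand with respect to its new carbon? The same structure shows C3-H8 measuring 1.26 Å.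

How close have the two carbon atoms come? The saddle point has C8-C3 measuring 1.86 Å, and the path ends with C8-C3 measuring 1.53 Å at the product end of the path. On this contact, the blind forecast of 2.20 Å for C8-C3 at the transition state was 0.34 Å too long.

What has become of the ring? Both ring bonds of C3 are set out at the start, with C3-C7 measuring 1.46 Å at the reactant end of the path and C3-O9 measuring 1.46 Å. At the saddle point the calculation finds C3-C7 measuring 1.75 Å at the transition state and C3-O9 measuring 2.38 Å.

How far has each bond changed? A convention is needed here: the bond orders are of Wiberg's kind, in the IAO basis and the charges are IAO charges, at B3LYP-D3(BJ)/def2-SVP. Within the ring, the bond order of C3-C7 at the transition state, 0.64, is larger than that of C3-O9, 0.14. By the same count, C3-O9 has covered 85% of the way to its product bond order at the transition state, and C3-C7 has covered 33% of the way to its product bond order. For the bonds to partner A, C8-H8 has covered 56% of the way to its product bond order, C8-C3 has covered 52% of the way to its product bond order and C3-H8 has covered 44% of the way to its product bond order. As to sequence, along the path the bonds change in one stage.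

Where on the path does the saddle point sit? Over the whole set, the several forming and breaking bonds have made 54% of their change in bond order on average at the transition state. The blind forecast that the transition state would be central holds: this is a central transition state.

What does each molecule pay to reach this shape? For all that comes next, energies are given in electronic energy at ωB97M-V/def2-TZVP//B3LYP-D3(BJ)/def2-SVP in the gas phase, unless something else is named, and a barrier is counted from the separated molecules. Split between the two molecules, the electronic distortion energy of partner B at B3LYP-D3(BJ)/def2-SVP in the gas phase, 71.9 kcal/mol, is larger than that of partner A, 17.2 kcal/mol. Against these costs stands an electronic interaction energy of -31.1 kcal/mol between the two distorted partners at the transition state at B3LYP-D3(BJ)/def2-SVP in the gas phase.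

Where does the reaction end in energy? The two sides are separated by a reaction energy in electronic energy between the separate, relaxed molecules of the two sides at ωB97M-V/def2-TZVP//B3LYP-D3(BJ)/def2-SVP in the gas phase that comes to -46.9 kcal/mol.

How high is the barrier itself? On the geometry level alone the result is a barrier of 58.0 kcal/mol in electronic energy above the separated molecules at B3LYP-D3(BJ)/def2-SVP in the gas phase. A second functional yields a barrier of 61.9 kcal/mol in electronic energy above the separated molecules at M06-2X/def2-TZVP//B3LYP-D3(BJ)/def2-SVP in the gas phase. The third gives a barrier of 60.3 kcal/mol in electronic energy above the separated molecules at ωB97M-V/def2-TZVP//B3LYP-D3(BJ)/def2-SVP in the gas phase. Against that value, the blind forecast of 60.0 kcal/mol for the barrier in electronic energy above the separated molecules at ωB97M-V/def2-TZVP//B3LYP-D3(BJ)/def2-SVP in the gas phase was 0.3 kcal/mol too low, which counts as a hit.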